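The bonds to be made and broken are read from the drawn step `CC[N+:5](=[CH2:6])[O-:3].C[N:9]=[CH2:1]>>CC[N:5]1[CH2:6][N:9](C)[CH2:1][O:3]1`. The step drawn here, read from left to right, is a 1,3-dipolar cycloaddition of a nitrone to an imine. Two new bonds are needed: C6-N9 forms between the methylene carbon of the nitrone and the nitrogen of the imine, and O3-C1 forms between the nitrone oxygen and the methylene carbon of the imine. In the nitrone, N5 carries an ethyl group and a formal positive charge; it is double-bonded to C6 and single-bonded to O3, which carries a formal negative charge. In the imine, N9 carries a methyl group and is double-bonded to C1. C6 and C1 each bear two hydrogens. Nothing breaks outright: C6-N5 drops to a single bond, and N9-C1 drops to a single bond. The one product is a neutral, saturated five-membered ring running through O3, N5, C6, N9 and C1, with the formal charges gone from N5 and O3. All energies are electronic energies in the gas phase; the geometries come from B3LYP-D3(BJ)/def2-SVP and stay the same at both levels; by reaction energy is meant the difference between the separate, relaxed molecules of the two sides. The reaction energy of this step is -23.1 kcal/mol at B3LYP-D3(BJ)/def2-SVP, -16.4 kcal/mol at B3LYP-D3(BJ)/def2-TZVP: the reaction energy shifts by +6.7 kcal/mol. Over 73 counted steps of this class, shifts run from +6.9 kcal/mol to +9.6 kcal/mol in eight cases of ten, with a median of +7.7 kcal/mol; among those counted, this step lies under that span. Given a further step of the class, add 7.7 kcal/mol to its reaction energy at B3LYP-D3(BJ)/def2-SVP to estimate the one at B3LYP-D3(BJ)/def2-TZVP, with a margin of 1.9 kcal/mol, as far as that span reaches from the median; the margin tells how well the one level can stand in for the other in this class, not how accurate either is. On this step: -23.1 kcal/mol plus 7.7 kcal/mol gives -15.4 kcal/mol, where B3LYP-D3(BJ)/def2-TZVP gives -16.4 kcal/mol, 1.0 kcal/mol away, inside the margin; a step beyond the span's end nearer the median can still lie inside the margin, which is the span's longer side. This step's reaction energy is better taken from ωB97M-V/def2-TZVP, which on the same geometries gives -26.7 kcal/mol.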